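Which bonds have to be made and broken in `O=[C:7]=[CH:4]/[CH:9]=[CH:5]\[CH:1]=[CH:3]/C1OCCO1>>O=[C:7]1[CH:4]=[CH:9][CH:5]=[CH:1][C@H:3]1C1OCCO1`? As drawn, from left to right, this step is a six-electron ring closure of a dienylketene to a cyclohexa-2,4-dienone. One bond is made: C7-C3 forms, joining the two ends of the chain. None is broken outright. What happens to the rest of the chain, then? The double bonds change places. C7-C4 drops to a single bond, C4-C9 rises to a double bond, C9-C5 drops to a single bond, C5-C1 rises to a double bond, and C1-C3 drops to a single bond. What is the reactant? It is an open chain with the ketene carbon C7 at one end, double-bonded to oxygen and carrying no hydrogen. The C9-C5 double bond is drawn cis, with C4 and C1 on the same side. What is the product? It is a six-membered carbon ring in which C7 is a ketone carbon. And what sits at C3? You find one hydrogen and a dioxolane ring, attached through the carbon between its two oxygens. In the product, C3 is bonded to C7 and C1 as well, and it is drawn as a stereocentre. No structure was relaxed in a solvent model: each such model acts on the gas-phase geometries as they are; the level is B3LYP-D3(BJ)/def2-SVP throughout, and the kind of energy is electronic; barriers are heights above the minimum at the reactant end of the path. This step's barrier is 11.3 kcal/mol in the gas phase and 11.1 kcal/mol in a conductor-like polarizable continuum model of acetonitrile: the change of medium shifts the barrier by -0.2 kcal/mol. With 67 steps of this class counted, eight of ten shifts lie from -0.5 kcal/mol to -0.1 kcal/mol, around a median of -0.4 kcal/mol; this step belongs to those counted and lies within that span. When a further step of the class is taken up, the barrier in the conductor-like model of acetonitrile is estimated as the one in the gas phase less 0.4 kcal/mol, plus or minus 0.3 kcal/mol (so far does the span reach from its median); such a margin leaves the continuum model's own error aside; with 0.3 kcal/mol of margin on 0.4 kcal/mol, eight cases of ten share the sign of the shift, while its size runs from -0.5 kcal/mol to -0.1 kcal/mol. Taking this step as the case, 11.3 kcal/mol less 0.4 kcal/mol is 10.9 kcal/mol, while the conductor-like model of acetonitrile gives 11.1 kcal/mol, and that leaves 0.2 kcal/mol, inside the margin; with nothing taken off the gap would be the same, 0.2 kcal/mol.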